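`C/[N:6]=[CH:2]/[C:1](OC(F)(F)F)=[N+:4]=[N-:7]`

The bonds to be made and broken, at N6, N7, C2 and C1, are read off the drawing: `C/[N:6]=[CH:2]/[C:1](OC(F)(F)F)=[N+:4]=[N-:7]>>C[n:6]1[cH:2][c:1](OC(F)(F)F)[n:4][n:7]1`. As drawn, from left to right, this step is a ring closure of an alpha-diazoimine to a 1,2,3-triazole. N6-N7 is the one new bond, and it joins two atoms that share no bond on the left. On the left stands a single open chain. N6 is the imine nitrogen, C2 the imine carbon and C1 the diazo carbon, while N4 and N7 are the two nitrogens of the diazo group, with N7 as the terminal one. N6 carries a methyl group, C2 a hydrogen, and C1 a trifluoromethoxy group through its oxygen. N4 bears a formal plus charge and N7 a formal minus charge. On the right stands a single neutral molecule, and neither formal charge remains there. Its ring has five atoms, three nitrogens and two carbons, and the three nitrogens stand side by side. N6-C2 drops to a single bond. C2-C1 rises to a double bond, and C1-N4 drops to a single bond. N6, now tied to N7, is the ring nitrogen with the methyl group on it. No atom joins or leaves between the two sides, and the molecule on the right is an isomer of the one on the left.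

The class is one in which one molecule becomes another; for both reaction energies the reactant side's energy is taken off the product side's: a difference between the reactant and the product, each at its lowest located minimum; the level is B3LYP-D3(BJ)/def2-SVP in the gas phase, for geometries and harmonic frequencies too; free energies are for ideal gases at 298.15 K, each species at 1 atm. The correction of this step is +3.3 kcal/mol: its reaction energy is -28.5 kcal/mol in electronic energy and -25.2 kcal/mol in free energy. +1.8 kcal/mol is the entropy term by itself: with the count of molecules unchanged, translation carries over and rotation nearly so; beside the entropy term stands +1.5 kcal/mol of zero-point energy and thermal enthalpy. Whatever the class, over 14,077 computed steps in which one molecule becomes another, the largest with 26 non-hydrogen atoms, the median of the corrections is 0.0 kcal/mol and four in five fall between -1.7 kcal/mol and +2.8 kcal/mol; so a step of no known class is estimated by its electronic reaction energy unchanged, with 2.8 kcal/mol as the margin. In this one class 92 steps are counted: median correction +3.1 kcal/mol, four fifths of them between +2.3 kcal/mol and +3.7 kcal/mol; this step lies inside that range. The class's rule gives a further step's reaction energy in free energy as its electronic reaction energy plus 3.1 kcal/mol, give or take 0.8 kcal/mol (how far that range reaches from its median); the two margins come from how far the corrections scatter; the error of the level itself is in neither. On this step the coarser rule adds nothing: -28.5 kcal/mol against -25.2 kcal/mol computed, 3.3 kcal/mol apart, outside the coarser rule's margin of 2.8 kcal/mol. The class's rule yields -28.5 kcal/mol plus 3.1 kcal/mol, that is -25.4 kcal/mol, and leaves 0.2 kcal/mol to the computed -25.2 kcal/mol: inside the class's margin of 0.8 kcal/mol; here the class's rule comes nearer.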